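Let me start with what the forecaster had on the desk: the two structures, the bonds that change, the level and the medium. It had no energy, no length and no charge from the calculation. You are in the same seat now. Here is the step as drawn: `[Cl:4][C:6][Cl:1].CC(C)(C1CCC1)[C:7]#[CH:9]>>CC(C)(C1CCC1)[C:7]1=[CH:9][C@:6]1([Cl:4])[Cl:1]`. The step drawn here, read from left to right, is an addition of a singlet carbene to an alkyne (a cyclopropene forms). Partner A is `[Cl:4][C:6][Cl:1]`, which bears Cl1, Cl4 and C6, and partner B is `[CH:9]#[C:7]C(C)(C)C1CCC1`, which bears C7 and C9.

What can you read off the drawing? C6 carries the two chlorine atoms and nothing else. C9 is the bare terminal carbon of the triple bond, with its one hydrogen. C7 is the inner carbon, and it carries a quaternary carbon with two methyl groups and a four-membered ring. Two bonds form, C6-C9 and C6-C7, and C9-C7 is drawn double in the product. The product carries a three-membered ring with two chlorine atoms on one corner.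

How would someone reason from there? The forecaster pictured C6 as a singlet carbene with a filled lone pair and an empty orbital. It reasoned that the empty orbital would attack the triple bond as a strong electrophile. A carbene of that kind should reach for the less substituted end, C9. Positive character should then gather on C7, where the alkyl group could stabilise it. The forecaster concluded that C6-C9 would be the shorter distance at the saddle point. It expected C6-C7 to stay the longer one and to form mainly after the saddle point.

The forecaster judged that both distances would stay well beyond those of a finished ring. It expected the triple bond to have hardly begun to lengthen. It concluded that the transition state would be early and reactant-like. And the height? The forecaster argued that a stiff triple bond would make this addition harder than one to a double bond. It assumed that bringing two molecules together would cost free energy as well. It reasoned that the strongly electrophilic carbene would offset part of that cost.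

Now to the calculation, and to the height of the climb. Unless something else is named, an energy here is a free energy (low modes after Grimme, 1 atm) at M06-2X/def2-TZVP on geometries from B3LYP-D3(BJ)/def2-SVP in the gas phase, and a barrier is counted from the separated molecules. The step needs a barrier of 14.7 kcal/mol in free energy (low modes after Grimme, 1 atm) above the separated molecules at M06-2X/def2-TZVP//B3LYP-D3(BJ)/def2-SVP in the gas phase. The blind forecast of 14.0 kcal/mol for the barrier in free energy (low modes after Grimme, 1 atm) above the separated molecules at M06-2X/def2-TZVP//B3LYP-D3(BJ)/def2-SVP in the gas phase was 0.7 kcal/mol too low, which counts as a hit. What about the balance of the whole step? The calculation puts it at a reaction energy in free energy (low modes after Grimme, 1 atm) between the separate, relaxed molecules of the two sides at M06-2X/def2-TZVP//B3LYP-D3(BJ)/def2-SVP in the gas phase that comes to -54.4 kcal/mol.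

Next, the geometry of the saddle point. How far from the alkyne carbons does C6 stand? The optimised structure has C6-C9 measuring 2.55 Å at the transition state. The forecast of 2.20 Å for C6-C9 was 0.35 Å too short. On the inner carbon you find C6-C7 measuring 2.17 Å. The forecast of 2.50 Å for C6-C7 was 0.33 Å too long. C6-C7 at the transition state, 2.17 Å, is shorter than C6-C9, 2.55 Å. Set beside these, the path ends with C6-C9 measuring 1.45 Å at the product end of the path and C6-C7 measuring 1.46 Å.

Which orbitals face each other here? Partner A brings the HOMO of partner A at -7.1 eV at B3LYP-D3(BJ)/def2-SVP and the LUMO of partner A at -3.4 eV at B3LYP-D3(BJ)/def2-SVP. Partner B brings the HOMO of partner B at -7.3 eV at B3LYP-D3(BJ)/def2-SVP and the LUMO of partner B at 1.3 eV at B3LYP-D3(BJ)/def2-SVP. The gap from the HOMO of partner A to the LUMO of partner B at B3LYP-D3(BJ)/def2-SVP, 8.3 eV, is larger than the gap from the HOMO of partner B to the LUMO of partner A at B3LYP-D3(BJ)/def2-SVP, 3.9 eV.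

Where does the charge go at the saddle point? The charges are IAO charges and the bond orders are of Wiberg's kind, in the IAO basis, at B3LYP-D3(BJ)/def2-SVP. Partner B has given up 0.16 e of charge at the transition state, and partner A has taken up 0.16 e of charge at the transition state.

And the bonds themselves? The forming pair shows C6-C9 with a bond order of 0.27 at the transition state and C6-C7 with a bond order of 0.27. Between the alkyne carbons stands C9-C7 with a bond order of 2.57. Around C6 you read Cl4-C6 with a bond order of 1.18 and C6-Cl1 with a bond order of 1.19. The path runs in two stages through a single transition state, with no minimum between them.

How far along is the saddle point? C6-C9 stands at 24% of its change in bond order at the transition state, and C6-C7 stands at 26% of its change in bond order. On average the two forming bonds stand at 25% of their change in bond order, with a synchronicity of 0.96 at the transition state. The blind forecast that the transition state would be early holds: the transition state is early.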